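Start with what sits on the reacting atoms. In the azide `Fc1ccc([N:3]=[N+:6]=[N-:2])cc1` the fluorophenyl ring is on N3, N6 is the central nitrogen and N2 is the bare end of the chain. In the alkene `CS(=O)(=O)[C:8](C)=[CH2:5]`, C8 carries a methyl group and the methylsulfonyl group, and C5 is a plain methylene end. Each nitrogen end can meet each alkene carbon, and a five-membered ring of N3, N6, N2, C5 and C8 closes either way.

That gives a fork. The path named substituted carbon at substituted nitrogen runs `Fc1ccc([N:3]=[N+:6]=[N-:2])cc1.CS(=O)(=O)[C:8](C)=[CH2:5]>>CS(=O)(=O)[C@:8]1(C)[N:3](c2ccc(F)cc2)[N:6]=[N:2][CH2:5]1`: N3-C8 and N2-C5 form, and `C[C@:8]1(S(C)(=O)=O)[CH2:5][N:2]=[N:6][N:3]1c1ccc(F)cc1` has C8 bonded to the aryl-bearing nitrogen. The path named substituted carbon at terminal nitrogen runs `Fc1ccc([N:3]=[N+:6]=[N-:2])cc1.CS(=O)(=O)[C:8](C)=[CH2:5]>>CS(=O)(=O)[C@:8]1(C)[N:2]=[N:6][N:3](c2ccc(F)cc2)[CH2:5]1`: here N3-C5 and N2-C8 form, and `C[C@:8]1(S(C)(=O)=O)[CH2:5][N:3](c2ccc(F)cc2)[N:6]=[N:2]1` has C8 bonded to N2. On both paths C8-C5 and N3-N6 drop to single bonds.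

The forecaster reasoned that the azide's highest occupied orbital would donate into the alkene's lowest unoccupied orbital. It reasoned, mistakenly, that this occupied orbital would have its largest lobe on N2; in an azide the larger lobe is on the substituted nitrogen, here N3. The sulfonyl group should polarize the empty orbital toward C5. On the mistaken premise about N2, matching the large lobes would then pair N2 with C5 and N3 with C8. The forecaster argued from the same premise that the other pairing would be electronically mismatched. A methyl and a sulfonyl group on C8 beside the aryl-bearing N3 should count against the supposedly matched pairing. The forecaster judged that the supposed orbital match would outweigh this. The forecaster expected that the substituted carbon at substituted nitrogen path would have the lower barrier.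

Now the energies. The setting, unless another is named: electronic energy, ωB97M-V/def2-TZVP//B3LYP-D3(BJ)/def2-SVP, the gas phase, with a barrier measured from the separated molecules. The blind forecast that the substituted carbon at substituted nitrogen path would have the lower barrier does not hold: the barrier in electronic energy above the separated molecules at ωB97M-V/def2-TZVP//B3LYP-D3(BJ)/def2-SVP in the gas phase on the substituted carbon at terminal nitrogen path, 16.9 kcal/mol, and that on the substituted carbon at substituted nitrogen path, 17.6 kcal/mol, are about the same.

Next, the transition states, where the reacting atoms form a ring of five atoms on both paths. A note for later: by bond order is meant the Wiberg bond order in the IAO basis, at B3LYP-D3(BJ)/def2-SVP. Take the two forming bonds one path at a time. N2-C5 at the transition state of the substituted carbon at substituted nitrogen path, 2.00 Å, is shorter than N3-C8, 2.17 Å. Turning to the other path, N3-C5 at the transition state of the substituted carbon at terminal nitrogen path, 2.11 Å, is shorter than N2-C8, 2.18 Å.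

Back to the barriers: the barrier in electronic energy above the separated molecules at ωB97M-V/def2-TZVP//B3LYP-D3(BJ)/def2-SVP in the gas phase of the substituted carbon at substituted nitrogen path and that of the substituted carbon at terminal nitrogen path lie 0.7 kcal/mol apart, which counts as about the same. The substituted carbon at terminal nitrogen path and the substituted carbon at substituted nitrogen path lie too close to name a winner.

What separates the two saddle points? Progress comes first: the mean share of their change in bond order that the two forming bonds have made at the transition state of the substituted carbon at terminal nitrogen path, 35%, and that at the transition state of the substituted carbon at substituted nitrogen path, 38%, are about the same. Then the balance of the two forming bonds: the synchronicity at the transition state of the substituted carbon at terminal nitrogen path, 0.95, is larger than that at the transition state of the substituted carbon at substituted nitrogen path, 0.83. At the transition state of the substituted carbon at terminal nitrogen path, N3-C5 and N2-C8 are about equally far along. The transition state is early in both paths.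

The products come next: the reaction energy in electronic energy between the separate, relaxed molecules of the two sides at ωB97M-V/def2-TZVP//B3LYP-D3(BJ)/def2-SVP in the gas phase on the substituted carbon at terminal nitrogen path, -32.4 kcal/mol, is lower than that on the substituted carbon at substituted nitrogen path, -30.1 kcal/mol. One final check on the barriers: the barrier in electronic energy above the separated molecules at B3LYP-D3(BJ)/def2-SVP in the gas phase on the substituted carbon at terminal nitrogen path, 10.2 kcal/mol, and that on the substituted carbon at substituted nitrogen path, 9.3 kcal/mol, are about the same.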